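`O=[C:8]1[CH:9]=[CH:7][C@:3]1(F)c1ccncc1`

Which bonds have to be made and broken, and what becomes of C8-C3, C8-C9, C7-C3 and C9-C7, in `O=[C:8]1[CH:9]=[CH:7][C@:3]1(F)c1ccncc1>>O=[C:8]=[CH:9]/[CH:7]=[C:3](/F)c1ccncc1`? The step drawn here, read from left to right, is an electrocyclic ring opening of a cyclobutenone to a vinylketene. C8-C3 breaks, and it is the one connection between atoms that is gone; no pair of atoms that stood apart becomes bonded. C8-C9 rises to a double bond, C7-C3 rises to a double bond, and C9-C7 drops to a single bond. The reactant is a cyclobutenone with a four-membered ring of C8, C9, C7 and C3. C8 is the carbonyl carbon of the ring, C9 and C7 each carry one hydrogen, and C3 is a drawn stereocentre that bears fluorine and a pyridyl ring, attached through the carbon opposite the ring nitrogen. The product is an open chain, a vinylketene. Its ketene unit runs from the oxygen through C8 to C9, with C8 doubly bonded on both sides. C3 stands at the far end of the chain as an alkene carbon and is a stereocentre no longer. The C7-C3 double bond is drawn with the fluorine on the side opposite C9. Reaction energies are differences between the reactant and the product, each at its lowest located minimum; the energies are electronic, in the gas phase; only the level of the energy changes: the geometries are those of B3LYP-D3(BJ)/def2-SVP. From B3LYP-D3(BJ)/def2-SVP to ωB97M-V/def2-TZVP this step's reaction energy goes from -9.7 kcal/mol to -4.2 kcal/mol, a shift of +5.5 kcal/mol. Over 919 counted steps of this class, the median shift is +2.6 kcal/mol and eight of ten fall between +1.2 kcal/mol and +4.1 kcal/mol; among those counted, this step lies over that span. As to a further step of the class, add 2.6 kcal/mol to its reaction energy at B3LYP-D3(BJ)/def2-SVP to estimate the one at ωB97M-V/def2-TZVP, allowing 1.5 kcal/mol (how far the span above reaches from its median); the margin tells how well the one level can stand in for the other in this class, not how accurate either is. For this step the rule yields -9.7 kcal/mol plus 2.6 kcal/mol, that is -7.1 kcal/mol; at ωB97M-V/def2-TZVP the calculation gives -4.2 kcal/mol; the difference, 2.9 kcal/mol, is outside the margin.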